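Start with the bonds that have to be made and broken in `C=CC[N+:2](=[CH2:4])[O-:9].C1CC1[CH:1]=[CH2:5]>>C=CC[N:2]1[CH2:4][C@H:1](C2CC2)[CH2:5][O:9]1`. Two new bonds form, C4-C1 and O9-C5. And what breaks? Nothing is lost outright as drawn: C4-N2 drops to a single bond, and C1-C5 drops to a single bond.

Now take the partners one at a time, and keep your eye on the labels. In `C=CC[N+:2](=[CH2:4])[O-:9]` you find a formal plus charge on N2 and a formal minus charge on O9. C4 is a methylene end, double-bonded to N2, and an allyl group hangs on N2 as well. The other partner, `[CH2:5]=[CH:1]C1CC1`, is a vinyl group on a cyclopropane ring: C5 is the methylene end, and C1 is the carbon that bears the three-membered ring.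

You have two carbon-carbon double bonds on offer, so which one reacts? The labels tell you: the one joining C1 and C5. The allyl double bond carries no label and stands unchanged in the product.

What do you get? Walk around the atoms: N2, C4, C1, C5, O9, and back to N2. That is a five-membered ring, `C=CC[N:2]1[CH2:4][C@H:1](C2CC2)[CH2:5][O:9]1`, and N2-O9 is drawn as a single bond on both sides of the arrow. Both formal charges are gone from the drawing. Now count what C1 holds in the product: C4, C5, the cyclopropyl carbon and a hydrogen. Those are four different neighbours, so C1 is a stereocentre as drawn. The cyclopropane ring stays whole, and the allyl group stays on N2.

And the transition state? At the saddle point the reacting atoms form a ring of five atoms, and the shape is endo. How high does this saddle point stand?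

Energies are electronic, at B3LYP-D3(BJ)/def2-SVP; the barrier is counted from the complex of the two partners; each number in a solvent rests on single points at the gas-phase geometries and is set against the gas phase; 0.5 kcal/mol or less counts as about the same. For the step you have just drawn, the calculation gives a barrier of 14.9 kcal/mol in the gas phase. Acetonitrile raises the barrier by 1.6 kcal/mol in the conductor-like model and raises it by 1.1 kcal/mol in SMD. Toluene raises the barrier by 0.8 kcal/mol in the conductor-like model and raises it by 0.8 kcal/mol in SMD. Of the two solvents in the conductor-like model, acetonitrile gives the higher barrier, by 0.8 kcal/mol. The charges are IAO charges. The labelled atoms are N2, C4 and O9 in one partner and C1 and C5 in the other; C4-C1 forms, O9-C5 forms, C4-N2 drops to a single bond and C1-C5 drops to a single bond. The labelled atoms bear 0.33 e less charge, whatever its sign, at the transition state than at the reactant end of the path. Take 100 steps computed alike whose labelled atoms bear over 0.10 e less charge, signs aside, at the transition state: acetonitrile in the conductor-like model lowers the barrier in 31 of them, leaves it about the same in 35 and raises it in 34; this step is among the 34 with the higher barrier; in SMD acetonitrile raises this step's barrier.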